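`CC(=O)[N-:4]/[N+:9](C)=[N:7]/C.C/[CH:3]=[CH:2]/[N+](=O)[O-]`

The drawing places an acetyl group on N4, methyl groups on N9 and N7, a nitro group on C2 and a methyl group on C3: `CC(=O)[N-:4]/[N+:9](C)=[N:7]/C.C/[CH:3]=[CH:2]/[N+](=O)[O-]>>CC(=O)[N:4]1[N:9](C)[N:7](C)[C@@H:2]([N+](=O)[O-])[C@@H:3]1C`. As drawn, from left to right, this step is a 1,3-dipolar cycloaddition of an azimine to an alkene. The azimine, `C/[N:7]=[N+:9](\C)[N-:4]C(C)=O`, is an open chain of three nitrogens in which N9 is the middle atom and bears the formal positive charge, N4 bears the formal negative charge, and N7 is joined to N9 by a double bond. The alkene, `C/[CH:3]=[CH:2]/[N+](=O)[O-]`, has its double bond between C2 and C3, each of which bears one hydrogen, and its two substituents are drawn trans across that bond. The product, `CC(=O)[N:4]1[C@@H:3](C)[C@H:2]([N+](=O)[O-])[N:7](C)[N:9]1C`, is a single neutral molecule built on a five-membered ring of three nitrogens and two carbons. Two bonds are new on this side: N7-C2 forms and N4-C3 forms. No bond between two atoms is gone; N7-N9 drops to a single bond, and C2-C3 drops to a single bond. N4 and N9 carry no formal charge in the product, where N4 is bonded to C3, N9 and the acetyl carbon. C2 and C3 each carry four different substituents in the product, and the drawing fixes the configuration at both. Reaction energies are differences between the separate, relaxed molecules of the two sides; both levels are run on one set of geometries, from B3LYP-D3(BJ)/def2-SVP; electronic energies in the gas phase are used throughout. For this step the calculation gives a reaction energy of -46.5 kcal/mol at M06-2X/def2-TZVP and of -49.0 kcal/mol at ωB97M-V/def2-TZVP; that is a shift of -2.5 kcal/mol. Within the class, over 232 counted steps, the shift has its median at -2.1 kcal/mol; -2.6 kcal/mol to -1.2 kcal/mol holds eight of ten; this step is among those counted and lies inside that span. On a further step of the class, the reaction energy at ωB97M-V/def2-TZVP is estimated as the one at M06-2X/def2-TZVP less 2.1 kcal/mol, usually to within 0.9 kcal/mol (how far that span reaches from its median); what the margin covers is the shift's spread among the counted steps, not the error of either level. Worked on this step, -46.5 kcal/mol less 2.1 kcal/mol makes -48.6 kcal/mol, against -49.0 kcal/mol at ωB97M-V/def2-TZVP, a gap of 0.4 kcal/mol, inside the margin.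

How often such an estimate holds was counted on some computed cases of the class; for further cases it may hold less often.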